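`[H]/N=[C:2](/[NH2:1])[NH:5][C:3]#N`

N1-C3 has to form, and N5-C3 and C2-N1 have to break, in `[H]/N=[C:2](/[NH2:1])[NH:5][C:3]#N>>N=[C:2]=[NH:5].N#[C:3][NH2:1]`. The bonds that change in this step: a carbon-nitrogen bond forms, two carbon-nitrogen bonds break and a carbon-nitrogen single bond becomes a double bond; the members of its class, steps that start from one molecule, drawn from a public data set and recomputed here, share this pattern. The sorting looks at the changing bonds and at which of them share an atom, at nothing beyond in the molecule; the members hold up to 10 non-hydrogen atoms. The reactant is a single molecule in which C2 carries three nitrogens. One is an unlabelled imine nitrogen with one hydrogen, drawn with a double bond to C2. The second is N1, an amino nitrogen with two hydrogens. The third is N5, which bears one hydrogen and links C2 to C3. C3 is the carbon of a cyano group, with a triple bond to its unlabelled terminal nitrogen. N1 and C3 are joined only through C2 and N5. At the saddle point, N1, C2, N5 and C3 form a ring of four atoms. The cyano group changes nitrogen in this step, and the one molecule becomes two. N5-C2 rises to a double bond, giving the carbodiimide `N=[C:2]=[NH:5]`, where C2 now has a double bond to each of its two nitrogens. The other product is cyanamide, `N#[C:3][NH2:1]`, whose new N1-C3 bond puts the amino nitrogen on the cyano carbon. Electronic energies in the gas phase, barriers from the minimum at the reactant end of the path; both levels on geometries from B3LYP-D3(BJ)/def2-SVP. This step's barrier is 64.9 kcal/mol at B3LYP-D3(BJ)/def2-SVP and 64.6 kcal/mol at ωB97M-V/def2-TZVP: it moves by -0.3 kcal/mol. In its class, 162 steps computed alike, the same change comes to +0.1 kcal/mol in the median and to between -2.4 kcal/mol and +4.5 kcal/mol in eight of ten: this step lies inside that span. In the median the class hardly moves, by +0.1 kcal/mol: what matters is the allowance; what carries over to a next step computed alike is the barrier at B3LYP-D3(BJ)/def2-SVP plus the class's median, with an allowance of 4.4 kcal/mol, as an estimate of the barrier at ωB97M-V/def2-TZVP: of the steps counted, eight of ten or more bear that out. On this step itself the barrier at B3LYP-D3(BJ)/def2-SVP lies 0.3 kcal/mol from the one at ωB97M-V/def2-TZVP; the median added brings it to 65.0 kcal/mol, 0.4 kcal/mol away: within the allowance; on this step the median added makes the miss larger, not smaller. This step is one of the 162 steps counted.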